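What a forecaster had in this case was the drawn reaction, the list of bonds that change and the terms of the question; it had no number from the calculation. The step as drawn is `c1cc(ccc1NCc1c[cH:9][c:11]([cH:5][c:7]1[O:4][C:3](C)(C)[CH:8]=[CH2:6])Cl)S(Nc1nccs1)(=O)=O>>[O:4]=[C:7]1C(=C[CH:9]=[C:11]([C@H:5]1[CH2:6][CH:8]=[C:3](C)C)Cl)CNc1ccc(cc1)S(Nc1nccs1)(=O)=O`. As drawn, the step is a Claisen rearrangement of an allyl aryl ether.

In the reactant, O4 links the ring carbon C7 to C3, and C3 bears two methyl groups and the vinyl group C6-C8. The ring carbon C5 bears a hydrogen, and its neighbour C11 bears the chlorine. The other ring carbon next to C7 carries a methylene-amine chain with a sulfonamide and a thiazole ring on it. Between the drawn structures, C6-C5 forms and C3-O4 breaks. O4-C7 turns into a double bond, C8-C3 becomes double and C6-C8 turns into a single bond. In the ring, C7-C5 and C5-C11 drop to single bonds and C11-C9 rises to a double bond.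

The forecaster reasoned that giving up the intact benzene ring would keep the barrier high. The forecaster argued that the tertiary C3 should weaken its own bond to O4. The forecaster expected C3 to carry partial positive charge in a polar transition state and the aryloxy fragment to take up negative charge. The new trisubstituted alkene was thought to add stabilisation, and these effects should bring the barrier down. The chlorine on C11 should have a small net effect, and the forecaster judged the benzylic amine chain and the remote sulfonamide to be spectators. The forecaster expected the tertiary centre to make the transition state dissociative. The forecaster reasoned that cleavage of C3-O4 should run ahead of that in a primary allyl system. The forming C6-C5 bond should be long, since the terminal vinyl carbon would bond late to a ring carbon reluctant to break up its benzene ring.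

Behind both energies and geometries stands the neural network potential OrbMol v2. The measure is gas-phase electronic energy, from the minimum at the start of the path, unless said otherwise.

The computation shows a barrier of 35.6 kcal/mol. The blind guess of 31.0 kcal/mol for the barrier was 4.6 kcal/mol too low. The overall step comes with a reaction energy of 10.1 kcal/mol from start to end of the path. One initial conformer stands behind the barrier.

Now to the bonds. Bond orders are Wiberg values, from GFN2-xTB. The saddle point shows C6-C5 with a bond order of 0.31 at the saddle point and C3-O4 with a bond order of 0.25. Around O4 and the allyl carbons, the same structure has O4-C7 with a bond order of 1.44, C8-C3 with a bond order of 1.40 and C6-C8 with a bond order of 1.50. Among the ring bonds it has C7-C5 with a bond order of 1.19, C5-C11 with a bond order of 1.27 and C11-C9 with a bond order of 1.52.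

Turning to distances, the optimised reactant has C3-O4 of length 1.45 Å at the reactant end of the path, and the saddle point has C3-O4 at 2.16 Å in the transition structure. The guess of 2.40 Å for C3-O4 was 0.24 Å too long. The new bond appears in the product with C6-C5 of length 1.57 Å at the product end of the path, and the saddle point has C6-C5 of length 2.20 Å at the saddle point. The guess of 2.45 Å for C6-C5 lay 0.25 Å too long. The potential aims to copy ωB97M-V in def2-TZVPD. The energy of the saddle point was lowered by three tenths of a kcal/mol, a correction fitted to DFT on related steps.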